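Notes to self on the double hydrogen transfer `C=[C:5]=[N:7]C.C[CH2:8][CH3:6]>>C[CH:8]=[CH2:6].C=[CH:5][NH:7]C`. Start with what is drawn. The acceptor `C=[C:5]=[N:7]C` has a terminal methylene group on C5 and a methyl group on N7, and C5 sits in the middle of two cumulated double bonds. The hydrogen source `C[CH2:8][CH3:6]` is a plain alkane. C8 is its middle carbon and carries a methyl group plus H8. C6 is an end carbon and carries H6. There is no heteroatom anywhere on this partner.

Bond bookkeeping from the drawings: C8-H8 breaks and C6-H6 breaks. H8-C5 forms and H6-N7 forms. C8-C6 rises to a double bond, which gives `[CH2:6]=[CH:8]C`. N7-C5 drops to a single bond, which gives `C=[CH:5][NH:7]C`. The reacting atoms C8, H8, C5, N7, H6 and C6 form a ring of six atoms at the transition state.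

What would one say from the structures alone? The forecaster reasoned that nothing on the alkane weakens the two carbon-hydrogen bonds, so the climb should be far above that of ordinary pericyclic steps. It reasoned that C5 would be the electrophilic site of the acceptor and N7 the basic one. The forecaster thought that C8 would give up a hydrogen along with its electron pair more readily than C6 would. On this reasoning H8-C5 was expected to change before H6-N7, with H6 expected to move over like a proton once negative charge had gathered on N7. The forecaster pictured a single passage over one saddle. The saddle was expected to sit in the middle of the path.

Now the calculation, walked from the reactant end. Conventions for these notes: energies are given in electronic energy at B3LYP-D3(BJ)/def2-SVP in the gas phase, unless something else is named, and a barrier is counted from the complex of the two partners; also, bond orders are Wiberg bond orders in the IAO basis.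

The thing to look at near the start is where the two hydrogens stand relative to their old and new partners: at 2% of the stretch of the path in which the bonds change the electronic energy at B3LYP-D3(BJ)/def2-SVP in the gas phase is 21.3 kcal/mol above the complex of the two partners, with H8-C5 at 1.85 Å (bond order 0.06), H6-N7 at 1.87 Å (0.05), C8-H8 at 1.11 Å (0.89), C6-H6 at 1.09 Å (0.91).

Next question: how high is the top? The path's own summit corresponds to a barrier in electronic energy above the complex of the two partners at B3LYP-D3(BJ)/def2-SVP in the gas phase that comes to 47.6 kcal/mol. A single-point check on the same geometry gives a barrier in electronic energy above the complex of the two partners at ωB97M-V/def2-TZVP//B3LYP-D3(BJ)/def2-SVP in the gas phase that comes to 56.2 kcal/mol. For the height, the blind forecast of 55.0 kcal/mol for the barrier in electronic energy above the complex of the two partners at B3LYP-D3(BJ)/def2-SVP in the gas phase was 7.4 kcal/mol too high.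

Where on the path does the summit sit? The transition state lies at 51% of the stretch of the path in which the bonds change. Regarding that location, the blind forecast that the transition state would be central holds: judged by how far the bond changes have come, the transition state is central.

Do the two hydrogens go over one by one? The midpoints for the new bonds are these: H8-C5 reaches half of its change at 49% of the stretch of the path in which the bonds change, and H6-N7 reaches half of its change at 54% of that stretch. As to the sequence, the blind forecast that H8-C5 would change before H6-N7 along the path stays open: the calculation does not settle it.

Past the summit, check again all four bonds to hydrogen: at 74% of the stretch of the path in which the bonds change the electronic energy at B3LYP-D3(BJ)/def2-SVP in the gas phase is 28.4 kcal/mol above the complex of the two partners, with H8-C5 at 1.10 Å (bond order 0.82), H6-N7 at 1.03 Å (0.79), C8-H8 at 1.67 Å (0.11), C6-H6 at 1.70 Å (0.11).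

The blind forecast that the path would run in one stage holds: the path runs in one stage.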